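The forecaster thought at once of a thermal shift across a chain of six carbons with an alkene at each end. I follow that thought on the structures. The reactant is `C1CC([C@@H:9]([CH2:3][CH:4]=[CH2:1])[CH:7]=[CH2:5])C1`. C9 carries a cyclobutyl group, a vinyl arm through C7 and an allyl arm through C3. The product is `C1CC(/[CH:9]=[CH:7]\[CH2:5][CH2:1][CH:4]=[CH2:3])C1`. I read off the changes. C3-C9 breaks. C1-C5 forms. C4-C3 rises to a double bond, and so does C9-C7. C1-C4 drops to a single bond, and C7-C5 does likewise. At the transition state the reacting atoms close a ring of six atoms, and its shape is a boat.

Now the forecaster's reasoning. The forecaster argued that a boat should cost more than a chair, since the two allyl parts would lie eclipsed over each other. It reasoned that tying a flexible open chain into a compact ring would add an entropic cost to the free energy. From these two points it expected its value for the barrier. The forecaster thought the cyclobutyl group on C9 would steady some radical-like character at that carbon. On that ground it expected the breaking bond to be the longer of the two partial bonds. The forecaster judged the two allyl parts to be almost alike in electronic character, so it expected a transition state midway along the path.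

I turn to the optimised structure and take geometry ahead of energy. I start with the new bond. At the saddle point I find C1-C5 at 2.26 Å at the transition state. The forecast of 2.05 Å for C1-C5 was 0.21 Å too short. Next the old bond. It begins as C3-C9 at 1.55 Å at the reactant end of the path. The boat has stretched it: I find C3-C9 at 2.27 Å at the transition state. For this distance, the forecast of 2.30 Å for C3-C9 was 0.03 Å too long, which counts as a hit.

How far have the two bonds come in bond order? I need a definition here: bond orders are Wiberg bond orders in the IAO basis and charges are IAO charges, at B3LYP-D3(BJ)/def2-SVP. The calculation gives a C1-C5 bond order of 0.37 at the transition state and a C3-C9 bond order of 0.37. I note the mean as well: on average the two forming and breaking bonds stand at 50% of their change in bond order. On where the saddle point lies, the blind forecast that the transition state would be central holds: the transition state is central.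

I check that this really is one saddle point. The vibrational analysis shows a single imaginary frequency of 477i cm-1. I also note that the path has a single stage.

Only the height is left. I fix the convention: what follows is free energy (low modes after Grimme, 1 atm) at ωB97M-V/def2-TZVP on geometries from B3LYP-D3(BJ)/def2-SVP in the gas phase wherever nothing else is named, with each barrier counted from the reactant at its lowest located minimum. The climb through the boat comes out as a barrier of 46.7 kcal/mol in free energy (low modes after Grimme, 1 atm) above the reactant at its lowest located minimum at ωB97M-V/def2-TZVP//B3LYP-D3(BJ)/def2-SVP in the gas phase. The blind forecast of 43.0 kcal/mol for the barrier in free energy (low modes after Grimme, 1 atm) above the reactant at its lowest located minimum at ωB97M-V/def2-TZVP//B3LYP-D3(BJ)/def2-SVP in the gas phase was 3.7 kcal/mol too low.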